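Look at the drawing, `OC[C@H:4]([C:3]#[CH:8])[O:9][CH:5]=[CH2:6]>>OC[CH:4]=[C:3]=[CH:8][CH2:6][CH:5]=[O:9]`, and start at C4. This carbon holds a hydroxymethyl group, one hydrogen, the ether oxygen O9 and the alkyne carbon C3. The alkyne is terminal, with its hydrogen on C8. On its other side O9 carries a vinyl group: C5 is bonded to the oxygen and C6 is the methylene end. So the substrate `[CH:8]#[C:3][C@@H:4](CO)[O:9][CH:5]=[CH2:6]` is a propargyl vinyl ether with a primary alcohol on the carbon next to C4, and that is the skeleton of a propargyl Claisen rearrangement.

Walk along the chain and you meet six atoms in a row: C6, C5, O9, C4, C3, C8. The two ends are the carbons that join. The new bond is C6-C8, from the methylene end of the vinyl group to the terminal alkyne carbon. The bond that is lost is O9-C4, the one that held the ether oxygen on the carbon with the hydroxymethyl group. At the transition state the six reacting atoms form a ring.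

At the oxygen end, the vinyl part becomes an aldehyde, with C5 as the carbonyl carbon and O9 as its oxygen. At the other end, the alkyne part becomes an allene that runs C4, C3, C8. The product `[O:9]=[CH:5][CH2:6][CH:8]=[C:3]=[CH:4]CO` therefore has C6 as a methylene between the aldehyde carbon and the allene, and the hydroxymethyl group stays on C4. Nothing is added and nothing leaves: the product is an isomer of the substrate, no hydrogen changes its atom, and the alcohol stays out of the bond changes as drawn. For someone planning a synthesis, that is an ether turned into an aldehyde and an allene with one new carbon-carbon bond. How high a barrier does this step have to cross?

Each number in a solvent rests on single points at the gas-phase geometries, in electronic energy at B3LYP-D3(BJ)/def2-SVP, and is set against the gas phase; the barrier is counted from the minimum at the reactant end of the path; up to 0.5 kcal/mol counts as about the same. In the calculation the rearrangement has a barrier of 23.5 kcal/mol in the gas phase. In the conductor-like model acetonitrile raises the barrier by 0.4 kcal/mol and toluene raises it by 0.3 kcal/mol: both count as about the same as in the gas phase. In SMD acetonitrile lowers the barrier by 0.1 kcal/mol and toluene lowers it by 0.6 kcal/mol: the first counts as about the same as in the gas phase. The two continuum models part most for toluene: SMD gives a barrier 0.9 kcal/mol lower than the conductor-like model.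

The charges are IAO charges. As drawn, the labelled atoms are C3, C4 and C8 of the propargyl part, the ether oxygen O9, and C5 and C6 of the vinyl part: C6-C8 forms, O9-C4 breaks, C5-O9 and C4-C3 each rise to a double bond, C6-C5 drops to a single bond, and C3-C8 is a triple bond in the reactant and a double bond in the product. Signs aside, the labelled atoms bear about as much charge at the transition state as at the reactant end of the path. Take 100 steps computed alike whose labelled atoms bear about as much charge, signs aside, at the transition state: acetonitrile in the conductor-like model lowers the barrier in 51 of them, leaves it about the same in 33 and raises it in 16; this step is among the 33 with about the same barrier; in SMD acetonitrile leaves this step's barrier about the same.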